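Look at the drawn reaction before anything else: `c1(ccccc1)[C@@H]1C[C@@H](C(=O)N(CC2CC2)CC1)NC(=O)N1CCC(CC1)n1[c:7](=[O:6])[nH:9]c(-c2ccccc2)n1.C[OH:5]>>C1CC(n2nc(-c3ccccc3)[n:9][c:7]2[OH:6])CCN1C(N[C@H]1C[C@H](CCN(C1=O)CC1CC1)c1ccccc1)=O.C[OH:5]`. The substrate carries a five-membered ring of three nitrogens and two carbons, and a phenyl group sits on that ring. Its partner is the methanol. What differs between the two sides? On the left, N9 bears H9, O6 is a carbonyl oxygen on C7, and the methanol has H5 on O5. On the right, N9 bears no hydrogen, O6 bears the former H5, C7-O6 is drawn as a single bond, and the methanol has the former H9 on O5. So O6-H5 and H9-O5 form, while N9-H9 and H5-O5 break. The rest of the molecule is the same on both sides. The step is a proton shift from a nitrogen to the oxygen of the carbonyl group beside it, with methanol carrying the proton.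

How high should such a step be? The forecaster saw the drawings, the changing bonds, the method and the questions, but no number. The forecaster expected one concerted act in the gas phase. The forecaster reasoned that the product form should lie uphill because the carbonyl stabilisation would be lost. It reasoned that the barrier must sit above that climb. It thought a cyclic relay should ease the shift compared with a direct one. It judged the height of the barrier by comparison with related relays.

And what about the two distances around O5 in the transition structure? The forecaster reasoned that an uphill step should have a late transition state. It reasoned that the hydrogen on N9 should be fairly acidic and that the carbonyl oxygen should be a good base. It expected H9 to have come close to O5. It expected H5 to have shifted substantially toward O6. It pictured both hydrogens as roughly shared. Both O5 distances should be stretched past a normal hydroxyl bond and should stay short of full separation.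

Now open the calculation. Behind both energies and geometries stands a neural network potential, OrbMol v2. The potential was fitted to ωB97M-V/def2-TZVPD. Each electronic energy carries a correction from a small network trained on similar steps at the potential's target DFT level. The measure is gas-phase electronic energy, from the partners' complex.

How large is the barrier, then? The calculation gives an activation barrier of 16.7 kcal/mol. The blind forecast of 21.0 kcal/mol for the barrier turned out 4.3 kcal/mol too high. And the two sides of the step? Next comes a reaction energy of 5.3 kcal/mol from start to end of the path, where the products stay together as one complex. One arrangement and conformer of the partners was followed, and a lower one is not ruled out.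

Now the geometry, one picture at a time. The bonds that break show N9-H9 measuring 1.01 Å at the path's reactant end and an H5-O5 distance of 0.98 Å at the reactant end of the path. The bonds that form show O6-H5 at 0.99 Å in the path's last minimum and an H9-O5 distance of 0.98 Å at the end of the path.

What lies between those pictures? Bond orders are Wiberg's, by GFN2-xTB. Begin with the carbonyl, where you find a bond order of 1.31 for C7-O6 at the saddle point. Around H9 sit a bond order of 0.33 for N9-H9 and a bond order of 0.53 for H9-O5. Around H5 sit a bond order of 0.31 for O6-H5 and a bond order of 0.53 for H5-O5.

How far apart are the atoms around H9? The optimised structure shows an N9-H9 separation of 1.36 Å at the transition state and an H9-O5 distance of 1.15 Å in the transition state. The guess of 1.20 Å for H9-O5 ended up 0.05 Å too long. And around H5? There you read an O6-H5 distance of 1.32 Å in the transition state and an H5-O5 distance of 1.13 Å in the transition state. The forecast of 1.17 Å for H5-O5 came out 0.04 Å too long. Zero-point energy is missing from the electronic energies, and a hydrogen moves in this step.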